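The bonds to be broken in `O=C[C@@H]1[C@@H](C(F)(F)F)[C@H:8]2[CH:6]=[N:4][C@@H:3]1[N:1]=[N:2]2>>O=C[C@@H]1[C@@H](C(F)(F)F)[CH:8]=[CH:6][N:4]=[CH:3]1.[N:2]#[N:1]` are C8-N2 and N1-C3. The step drawn here, read from left to right, is a retro-Diels-Alder loss of dinitrogen from the bridged adduct of an azine and an alkene or allene. The reactant, `O=C[C@H]1[C@@H:3]2[N:4]=[CH:6][C@@H:8]([N:2]=[N:1]2)[C@@H]1C(F)(F)F`, is a bicycle in which two bridgehead carbons, C3 and C8, are joined by three bridges of two atoms each. One bridge is the nitrogen pair N1 and N2, drawn with a double bond between them. The second bridge is N4 and C6, again doubly bonded to each other. The third bridge is a pair of saturated carbons, with a formyl group on the carbon bonded to C3 and a trifluoromethyl group on the carbon bonded to C8. Each of C3, C6 and C8 bears one hydrogen. The product side holds two molecules. One is dinitrogen, `[N:2]#[N:1]`, made of N1 and N2, with the bond between them drawn triple. The other is `O=C[C@H]1[CH:3]=[N:4][CH:6]=[CH:8][C@@H]1C(F)(F)F`, a six-membered ring holding one nitrogen atom. No bond forms between atoms that are unbonded in the reactant; the remaining changes are changes of drawn bond order. C8-C6 and C3-N4, drawn single in the reactant, rise to double bonds in the ring product, and N4-C6 drops to a single bond. C3 and C8 are stereocentres in the reactant, and in the product each is a carbon of one of those double bonds. Everything here is at B3LYP-D3(BJ)/def2-SVP in the gas phase, the geometries and harmonic frequencies too; each reaction energy is the difference between the separate, relaxed molecules of the two sides: what the product side has, less what the reactant side has; throughout this class one molecule becomes two. This step's reaction energy is -30.7 kcal/mol in electronic energy and -34.8 kcal/mol with zero-point energy: a correction of -4.1 kcal/mol. Zero-point energy is what vibrations hold even at absolute zero; two molecules made from one have fewer vibrations together than the one had. Over 8,144 computed steps of every class in which one molecule becomes two (up to 24 non-hydrogen atoms), -3.8 kcal/mol is the median correction, and from -5.0 kcal/mol to -2.4 kcal/mol lie four in five; without a class to go by, the estimate is the electronic reaction energy less 3.8 kcal/mol, give or take 1.4 kcal/mol. For the 538 steps counted in this class alone the correction has a median of -4.1 kcal/mol and spans -4.4 kcal/mol to -3.8 kcal/mol in four cases of five; the step told here stands inside that range. For a further step of the class: take 4.1 kcal/mol off its electronic reaction energy to obtain the one with zero-point energy; margin 0.3 kcal/mol (how far that range reaches from its median); such a margin covers the correction alone and says nothing of how accurate either reaction energy is. Worked on this step, the rule by the count of molecules gives -34.5 kcal/mol; computed: -34.8 kcal/mol; 0.3 kcal/mol apart, inside the count's margin of 1.4 kcal/mol. The class's rule on this step: -30.7 kcal/mol less 4.1 kcal/mol gives -34.8 kcal/mol, which is the computed value to the tenth; on this step the class's rule is the closer of the two.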